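`O=[N+]([O-])/[CH:2]=[CH:7]/[CH:4]=[CH2:6].FC[CH:8]=[O:1]`

Study notes on one cycloaddition step. The nitro group sits on C2, at one end of the chain C2, C7, C4, C6, and C6 at the far end is a bare methylene. On the other partner, C8 is the carbonyl carbon, double-bonded to O1, and it carries a fluoromethyl group. As drawn: `O=[N+]([O-])/[CH:2]=[CH:7]/[CH:4]=[CH2:6].FC[CH:8]=[O:1]>>O=[N+]([O-])[C@@H:2]1[CH:7]=[CH:4][CH2:6][O:1][C@H:8]1CF`. Two bonds form, C2-C8 and C6-O1. The product holds a six-membered ring of C2, C7, C4, C6, O1 and C8. C7-C4 rises to a double bond, while C2-C7, C4-C6 and C8-O1 each drop to a single bond.

The step drawn here, read from left to right, is a hetero-Diels-Alder reaction of a diene with a heterodienophile.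

The forecaster reasoned that a simple aldehyde was a weak partner for a diene, with a strong carbonyl pi bond to give up. It reasoned that the nitro group on C2 lowered the diene's highest occupied orbital and left the two partners mismatched. It thought the fluorine next to C8 would make C8 more electrophilic and help somewhat. The forecaster concluded that the mismatch would make the step hard going. For the overall energy, the forecaster reasoned that trading two pi bonds for two sigma bonds would release energy, but that the strong carbonyl pi bond would keep the release below that of an all-carbon ring closure. It also expected the nitro group to lose its conjugation with the remaining alkene.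

Now for the numbers. Energies are given in electronic energy at ωB97M-V/def2-TZVP//B3LYP-D3(BJ)/def2-SVP in the gas phase and a barrier is counted from the separated molecules, unless something else is named. The calculation gives a 22.3 kcal/mol barrier at ωB97M-V/def2-TZVP//B3LYP-D3(BJ)/def2-SVP in the gas phase, in electronic energy, above the separated molecules. The blind forecast of 27.0 kcal/mol for the barrier in electronic energy above the separated molecules at ωB97M-V/def2-TZVP//B3LYP-D3(BJ)/def2-SVP in the gas phase came out 4.7 kcal/mol too high.

Where does the count start? Two partners offer two zeros, the separated molecules and the complex they form. The same saddle point also carries a 26.3 kcal/mol barrier at ωB97M-V/def2-TZVP//B3LYP-D3(BJ)/def2-SVP in the gas phase, in electronic energy, above the complex of the two partners. And at the level the geometries came from? Counted from the complex of the two partners the barrier in electronic energy at B3LYP-D3(BJ)/def2-SVP in the gas phase is 7.9 kcal/mol higher than counted from the separated molecules. Keep basis-set superposition in mind: with a double-zeta basis, partners that sit close use each other's basis functions, so the complex and the saddle point both come out a few kcal/mol too low relative to the separated molecules.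

Next comes the method, with the structures left untouched. Level after level on the same structures (the saddle point and the minima on both sides, from B3LYP-D3(BJ)/def2-SVP), the barrier in electronic energy above the separated molecules in the gas phase reads 14.5 kcal/mol at B3LYP-D3(BJ)/def2-SVP, 16.7 kcal/mol at M06-2X/6-31G(d), 19.0 kcal/mol at ωB97X-D/def2-SVP and 22.3 kcal/mol at ωB97M-V/def2-TZVP. Taken one at a time, in electronic energy in the gas phase, the change from B3LYP-D3(BJ)/def2-SVP to M06-2X/6-31G(d)//B3LYP-D3(BJ)/def2-SVP raises the barrier, counted from the separated molecules, by 2.2 kcal/mol. Likewise, in electronic energy in the gas phase, the change from B3LYP-D3(BJ)/def2-SVP to ωB97X-D/def2-SVP//B3LYP-D3(BJ)/def2-SVP raises the barrier, counted from the separated molecules, by 4.5 kcal/mol.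

A surrounding medium comes last. Going from the gas phase to a conductor-like polarizable continuum model of acetonitrile at B3LYP-D3(BJ)/def2-SVP, in electronic energy, raises the barrier, counted from the separated molecules, by 2.6 kcal/mol, and going from the gas phase to the SMD (solvation model based on density) continuum model of acetonitrile at B3LYP-D3(BJ)/def2-SVP, in electronic energy, raises the barrier, counted from the separated molecules, by 2.1 kcal/mol. Then the second medium: going from the gas phase to a conductor-like polarizable continuum model of toluene at B3LYP-D3(BJ)/def2-SVP, in electronic energy, raises the barrier, counted from the separated molecules, by 1.4 kcal/mol, and going from the gas phase to the SMD (solvation model based on density) continuum model of toluene at B3LYP-D3(BJ)/def2-SVP, in electronic energy, raises the barrier, counted from the separated molecules, by 1.6 kcal/mol.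

Where does the step lead? The calculation has a -27.4 kcal/mol reaction energy at ωB97M-V/def2-TZVP//B3LYP-D3(BJ)/def2-SVP in the gas phase, in electronic energy, between the separate, relaxed molecules of the two sides. The blind forecast of -17.0 kcal/mol for the reaction energy in electronic energy between the separate, relaxed molecules of the two sides at ωB97M-V/def2-TZVP//B3LYP-D3(BJ)/def2-SVP in the gas phase came out 10.4 kcal/mol too high. The path closes on a -23.4 kcal/mol reaction energy at ωB97M-V/def2-TZVP//B3LYP-D3(BJ)/def2-SVP in the gas phase, in electronic energy, between the minima at the two ends of the path. The same path carries a -19.4 kcal/mol reaction energy at B3LYP-D3(BJ)/def2-SVP in the gas phase, in electronic energy, between the minima at the two ends of the path.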